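What has to be known about the step `Cl[C:7]#[N+:3][N-:9]c1ccccc1.c1coc(C[C:4]#[CH:8])n1>>Cl[c:7]1[n:3][n:9](-c2ccccc2)[c:4](Cc2ncco2)[cH:8]1`? The forecaster thought first of a linear dipole with the chlorine-bearing carbon C7 at one end and the phenyl-bearing nitrogen N9 at the other. The step drawn here, read from left to right, is a 1,3-dipolar cycloaddition of a nitrile imine to an alkyne. Partner A is `Cl[C:7]#[N+:3][N-:9]c1ccccc1`, which bears N3, C7 and N9, and partner B is `[CH:8]#[C:4]Cc1ncco1`, which bears C4 and C8. Read off the drawing, C8 is the terminal carbon of the triple bond, and C4 carries the methylene link to the oxazole ring. The new bonds are C7-C8 and N9-C4, and with them a ring of five atoms closes.

How far apart would these atoms stand at the top of the path? The forecaster reasoned that the chlorine would make C7 the more electrophilic end of the dipole. It reasoned that the phenyl group would leave N9 the more nucleophilic end. It judged C8 the more accessible terminus, and it expected C4 to bear the larger coefficient of the accepting orbital. The forecaster pictured the carbon end of the dipole reaching for C8 as the main contact. It expected C7-C8 to be the shorter distance at the transition state, and it expected N9-C4 to stay noticeably longer. It reasoned that electronic effects should hold N9-C4 back, and it thought the phenyl group on N9 and the substituent on C4 would stand in each other's way.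

The next question is the height of the climb. The forecaster judged the dipole a high-energy, reactive species. It expected the chlorine to narrow the orbital gap to the alkyne, and it expected the alkyne to offer no strong activation of its own. Its figure for the barrier, counted from the weakly bound complex, would rest on these two points. And the look of the transition state? The forecaster reasoned that both forming bonds should still be long beside the ring bonds of the product, so the transition state should lie early.

Now to the calculation, one question at a time. Does a single saddle point join the two ends? The path runs in one stage, and the saddle point carries a single imaginary frequency of 270i cm-1. Which motion makes up that mode? Of the stretching of the two forming bonds in the imaginary mode, C7-C8 makes up 72%.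

What are the two distances at that point? The optimised structure has a C7-C8 distance of 2.33 Å at the transition state; the forecast of 2.15 Å for C7-C8 turned out 0.18 Å too short. The nitrogen end of the new ring shows an N9-C4 distance of 2.61 Å. The forecast of 2.45 Å for N9-C4 turned out 0.16 Å too short. How much ground is left to cover? The finished ring has a C7-C8 distance of 1.41 Å at the product end of the path and an N9-C4 distance of 1.37 Å.

Before any height can be named, the reference has to be fixed: unless something else is named, barriers are counted from the complex of the two partners and given in electronic energy, in the gas phase, at ωB97M-V/def2-TZVP//B3LYP-D3(BJ)/def2-SVP. The step as a whole carries a -111.9 kcal/mol reaction energy at ωB97M-V/def2-TZVP//B3LYP-D3(BJ)/def2-SVP in the gas phase, in electronic energy, between the minima at the two ends of the path. Which pair of frontier orbitals lies closer? The gap from the HOMO of partner A to the LUMO of partner B at B3LYP-D3(BJ)/def2-SVP, 5.8 eV, is larger than the gap from the HOMO of partner B to the LUMO of partner A at B3LYP-D3(BJ)/def2-SVP, 4.5 eV. What does it take to reshape each partner for the saddle point? The electronic distortion energy of partner B at B3LYP-D3(BJ)/def2-SVP in the gas phase, 3.7 kcal/mol, is smaller than that of partner A, 6.8 kcal/mol. The contact between them then brings an electronic interaction energy of -13.0 kcal/mol between the two distorted partners at the transition state at B3LYP-D3(BJ)/def2-SVP in the gas phase. How high is the climb? The calculation gives a 9.0 kcal/mol barrier at ωB97M-V/def2-TZVP//B3LYP-D3(BJ)/def2-SVP in the gas phase, in electronic energy, above the complex of the two partners. The blind forecast of 12.0 kcal/mol for the barrier in electronic energy above the complex of the two partners at ωB97M-V/def2-TZVP//B3LYP-D3(BJ)/def2-SVP in the gas phase turned out 3.0 kcal/mol too high.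

One question is left: how far have the bonds come at the saddle point? Distances alone leave that open, and a measure has to be named. By bond order is meant the Wiberg bond order in the IAO basis, by charge the IAO charge, at B3LYP-D3(BJ)/def2-SVP. The two new bonds stand at a C7-C8 bond order of 0.20 at the transition state and an N9-C4 bond order of 0.12. The bonds of the drawn skeleton carry an N3-N9 bond order of 1.44, a C7-N3 bond order of 1.99 and a C8-C4 bond order of 2.67. C7-C8 has made 15% of its change in bond order, and N9-C4 has made 10% of its change in bond order. On average the two forming bonds stand at 13% of their change in bond order. The blind forecast that the transition state would be early holds: this is an early transition state.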